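`C[S-:3].CC[CH:5](CC)[Br:1]`

Let us start at the board with the bonds: S3-C5 forms and C5-Br1 breaks, and that is the whole list. The sulfur S3 of `C[S-:3]` carries the formal negative charge and one methyl group. The carbon C5 of `CC[CH:5](CC)[Br:1]` carries the bromine Br1, one hydrogen and two ethyl groups. On the right we draw `CC[CH:5](CC)[S:3]C` and `[Br-:1]`; the charge that began on S3 ends on Br1.

There is one saddle point between the two sides, and we want its height. How high is it, and in which kind of energy? From where do we count? We write the convention down before any value: what follows is electronic energy at ωB97M-V/def2-TZVP on geometries from B3LYP-D3(BJ)/ma-def2-SVP (with p functions on hydrogen) in a conductor-like polarizable continuum model of acetonitrile wherever nothing else is named, with each barrier counted from the separated molecules; the geometries were optimised in that medium too.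

With that fixed, the calculation gives a barrier in electronic energy above the separated molecules at ωB97M-V/def2-TZVP//B3LYP-D3(BJ)/ma-def2-SVP (with p functions on hydrogen) in a conductor-like polarizable continuum model of acetonitrile that comes to 10.3 kcal/mol. This is the bare number, and now we walk along the kinds of energy. As the opening move, going from electronic energy to electronic energy with zero-point energy at B3LYP-D3(BJ)/ma-def2-SVP (with p functions on hydrogen) in a conductor-like polarizable continuum model of acetonitrile moves the barrier, counted from the separated molecules, by 0.4 kcal/mol, which counts as about the same. Next to it on the board, going from electronic energy to enthalpy at B3LYP-D3(BJ)/ma-def2-SVP (with p functions on hydrogen) in a conductor-like polarizable continuum model of acetonitrile moves the barrier, counted from the separated molecules, by 0.0 kcal/mol, which counts as about the same.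

What happens when we go on to free energy? Here the computed saddle point has a barrier in free energy (harmonic, 1 atm) above the separated molecules at ωB97M-V/def2-TZVP//B3LYP-D3(BJ)/ma-def2-SVP (with p functions on hydrogen) in a conductor-like polarizable continuum model of acetonitrile that comes to 18.6 kcal/mol. How are the low modes handled? With the other treatment we find a barrier in free energy (low modes after Grimme, 1 atm) above the separated molecules at ωB97M-V/def2-TZVP//B3LYP-D3(BJ)/ma-def2-SVP (with p functions on hydrogen) in a conductor-like polarizable continuum model of acetonitrile that comes to 19.9 kcal/mol.

Both of these values carry a standard state. The standard state of a free energy for dissolved species is the reference concentration at which every species is taken to be present, in place of the reference pressure of an ideal gas. With the harmonic treatment and the concentration reference, we obtain a barrier in free energy (harmonic, 1 M) above the separated molecules at ωB97M-V/def2-TZVP//B3LYP-D3(BJ)/ma-def2-SVP (with p functions on hydrogen) in a conductor-like polarizable continuum model of acetonitrile that comes to 16.7 kcal/mol. For the other treatment of the low modes, the same change of reference leaves a barrier in free energy (low modes after Grimme, 1 M) above the separated molecules at ωB97M-V/def2-TZVP//B3LYP-D3(BJ)/ma-def2-SVP (with p functions on hydrogen) in a conductor-like polarizable continuum model of acetonitrile that comes to 18.0 kcal/mol.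

Now the second question, the starting point of the count. Which other zero do two partners offer us once they have met? For that zero, the optimised structures yield a barrier in electronic energy above the complex of the two partners at ωB97M-V/def2-TZVP//B3LYP-D3(BJ)/ma-def2-SVP (with p functions on hydrogen) in a conductor-like polarizable continuum model of acetonitrile that comes to 14.6 kcal/mol. In free energy from that same zero, the board gets a barrier in free energy (harmonic, 1 atm) above the complex of the two partners at ωB97M-V/def2-TZVP//B3LYP-D3(BJ)/ma-def2-SVP (with p functions on hydrogen) in a conductor-like polarizable continuum model of acetonitrile that comes to 15.0 kcal/mol.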